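Which groups sit on the reacting atoms? In the reactant `[H]/N=[C:4](/ON)[CH2:9][CH2:7][NH2:8]`, C4 is a carbon with a double bond to an imine nitrogen and a single bond to an oxygen that carries an amino group. Its remaining bond goes to the methylene carbon C9. C9 is bonded to a second methylene carbon, C7, and C7 bears the amino nitrogen N8.

What has to change? The products are `[CH2:9]=[CH2:7]` and `[H]/N=[C:4](/ON)[NH2:8]`. C4-N8 forms, C9-C4 breaks and C7-N8 breaks, while C9-C7 rises to a double bond. The reacting atoms C4, C9, C7 and N8 form a ring of four atoms at the saddle point.

What would one expect from the structures alone? The forecaster reasoned that a four-centre exchange among closed-shell single bonds should cost a great deal of energy. It reasoned that the lone pair on N8 could attack C4 in the manner of an addition, and that the imine nitrogen could take up the negative charge that develops. The forecaster expected this help to place the barrier toward the bottom of the range it had in mind for such steps. The forecaster judged the attack of N8 to be the easy part, so it expected C4-N8 to be largely made at the saddle point. It expected C9-C4 to be only moderately stretched there, and it concluded that the new bond would be further along than this breaking one.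

The saddle point and the energies are the RGD1 data set's: electronic energies at B3LYP-D3/TZVP in the gas phase, each side as the set optimised it, each molecule on its own. The set assigned the saddle point to this reaction with a trained classifier and reports no path followed from it at a DFT level. Bond orders (Wiberg, IAO basis) and IAO charges are ours, at B3LYP-D3(BJ)/def2-SVP on the set's geometries.

How long are the three bonds in the four-membered ring? The optimised saddle point has C4-N8 at 1.53 Å and C9-C4 at 1.97 Å and C7-N8 at 1.88 Å at the transition state. On the new bond to nitrogen: the forecast of 1.55 Å for C4-N8 is 0.02 Å longer than the calculated value and counts as a hit. For the carbon-carbon bond that breaks, the forecast of 1.75 Å for C9-C4 is 0.22 Å shorter than the calculated value.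

How far has each bond come? The forecast that C4-N8 would be further along than C9-C4 at the transition state holds: at the transition state, C4-N8 is further along than C9-C4; by the shares of their change, 73% for C4-N8 and 53% for C9-C4. For the third bond, C7-N8 has made 49% of its change in bond order, and C4-N8 is further along than C7-N8 at the transition state. The ethene unit in the making shows a C9-C7 bond order of 1.28 at the transition state.

Where does the saddle point stand between the two sides? On average the three forming and breaking bonds stand at 58% of their change in bond order, and the transition state is central.

How high is the barrier? The calculation finds a 75.7 kcal/mol barrier above the reactant. The blind forecast of 78.0 kcal/mol for the barrier lies 2.3 kcal/mol over the calculated value.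

How do the two sides compare? Between reactant and products stands a reaction energy that comes to 21.3 kcal/mol. For the way back, ethene and `[H]/N=C(\N)ON` face a reverse barrier of 54.4 kcal/mol above the separate products.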